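You have two methyl groups on one carbon at one end of this chain and a furan ring on the nitrogen at the other: `C/[C:3]([CH3:5])=[CH:2]/[CH:4]=[N:8]/c1ccoc1>>C[C:3](=[CH2:5])/[CH:2]=[CH:4]\[NH:8]c1ccoc1`.

The step drawn here, read from left to right, is a [1,5] sigmatropic shift of hydrogen from a methyl group, cis to the imine carbon and facing the lone pair of nitrogen, to the nitrogen of a 1-azadiene, giving a dienamine.

What is the molecule on the left? It is the azadiene `CC(C)=C/C=N/c1ccoc1`, with a double bond C3-C2 and a double bond C4-N8, joined through the single bond C2-C4. C5 is one of the two methyl carbons on C3. The furan ring on N8 is joined through a ring carbon one atom removed from the ring oxygen.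

And on the right? That is the dienamine `[CH2:5]=[C:3](C)/[CH:2]=[CH:4]\[NH:8]c1ccoc1`, with a methylene end at C5 and an N-H bond at N8.

Which bonds are new, and which are gone? H5-N8 forms, and H5-C5 breaks. C5-C3 rises to a double bond, and C2-C4 rises to a double bond. C3-C2 drops to a single bond, and C4-N8 drops to a single bond.

What do you count at the reacting atoms? C5 carries three hydrogens on the left, H5 among them, and two on the right. N8 carries no hydrogen on the left and the former H5 on the right. C2 and C4 each carry one hydrogen on both sides.

The geometries, the harmonic frequencies and the energies all come from one level, B3LYP-D3(BJ)/def2-SVP in the gas phase; throughout this class one molecule becomes another; both reaction energies are differences between the reactant and the product, each at its lowest located minimum, product side less reactant side; 298.15 K, every species an ideal gas at 1 atm.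

This step's reaction energy: 4.6 kcal/mol in electronic energy, 5.6 kcal/mol in free energy; the correction is +1.0 kcal/mol.

+0.5 kcal/mol is the entropy term by itself: with the count of molecules unchanged, translation carries over and rotation nearly so; zero-point energy and thermal enthalpy make up the other +0.5 kcal/mol of the correction.

Class aside, over 14,077 computed steps in which one molecule becomes another, none larger than 26 non-hydrogen atoms, the corrections centre on a median of 0.0 kcal/mol, with four in five between -1.7 kcal/mol and +2.8 kcal/mol; for any such step of a class not counted here the electronic reaction energy stands as the estimate; margin 2.8 kcal/mol.

+1.2 kcal/mol is the median correction of 71 counted steps of this one class; four in five of them lie from +0.7 kcal/mol to +2.0 kcal/mol; this step's own correction lies inside that range.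

Knowing the class sharpens the estimate: add 1.2 kcal/mol to the electronic reaction energy of a further step to reach the one in free energy, margin 0.8 kcal/mol, as far as that range reaches from the median; such a margin covers the correction alone and says nothing of how accurate either reaction energy is.

Here the rule by the count of molecules leaves 4.6 kcal/mol as it stands, and the calculation gives 5.6 kcal/mol: a gap of 1.0 kcal/mol, inside that rule's margin of 2.8 kcal/mol.

With the class's median instead, 4.6 kcal/mol plus 1.2 kcal/mol makes 5.8 kcal/mol, 0.2 kcal/mol away from the computed 5.6 kcal/mol, inside the class's margin of 0.8 kcal/mol; of the two the class's rule lands nearer.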